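Study notes on one step, for my own later use: `COC[N:5]=[N+:4]=[N-:6].C[C:3](C(=O)C(F)(F)F)=[CH2:7]>>COC[N:5]1[N:4]=[N:6][C@:3](C)(C(=O)C(F)(F)F)[CH2:7]1`.

The forecaster's first thought on seeing the structures was that both new bonds would close a five-membered ring in a single step. As drawn, from left to right, this step is a 1,3-dipolar cycloaddition of an azide to an alkene. Partner A is `COC[N:5]=[N+:4]=[N-:6]`, which bears N4, N5 and N6, and partner B is `[CH2:7]=[C:3](C)C(=O)C(F)(F)F`, which bears C3 and C7.

Reading the drawing: N5 carries the methoxymethyl group, N4 is the middle nitrogen of the azide and N6 is its open end. C3 carries a methyl group and the trifluoroacetyl group, while C7 is a bare methylene end. Bonds N5-C7 and N6-C3 form, and the ring of the product runs N5, N4, N6, C3, C7 and back to N5. In that ring N4 and N6 are joined by a double bond. The N5-N4 bond drops to a single bond, and so does C7-C3. The path in question is s-cis: the non-reacting carbonyl group on C3 has its oxygen on the same side of its bond to C3 as the double bond C7-C3.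

The forecaster reasoned that the s-cis carbonyl would stay conjugated with the double bond, and that this should keep the lowest empty orbital of the alkene low in energy. It reasoned that the methoxymethyl group on N5 would raise the filled orbital of the azide. The forecaster judged C7 to be the electron-poor terminus of the alkene, and it expected N5-C7 to be the shorter of the two new bonds at the saddle point. C3 would end up quaternary with both its groups attached, so the approach of N6 should be the harder one and N6-C3 should stay the longer distance. On the barrier, the forecaster argued that the conjugating acyl group should pull it down, while the extra methyl on C3 and the bending of the azide should push it up. The forecaster pictured a strongly exothermic step with two long bonds and a partly bent azide at the saddle point, and it concluded that the transition state should sit centrally.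

Now the optimised saddle point, one new bond at a time. The structure has N5-C7 at 1.99 Å at the transition state; the forecast of 2.10 Å for N5-C7 is 0.11 Å longer than the calculated value and counts as a hit. The other forming bond stands with N6-C3 at 2.35 Å; the forecast of 2.35 Å for N6-C3 is exactly the calculated value and counts as a hit. For scale, the finished ring carries N5-C7 at 1.46 Å at the product end of the path and N6-C3 at 1.52 Å.

Next the energies. Energies are given in electronic energy at ωB97M-V/def2-TZVP//B3LYP-D3(BJ)/def2-SVP in the gas phase, unless something else is named, and a barrier is counted from the separated molecules. Over the whole step the calculation has a -28.7 kcal/mol reaction energy in electronic energy between the separate, relaxed molecules of the two sides at ωB97M-V/def2-TZVP//B3LYP-D3(BJ)/def2-SVP in the gas phase. Does the medium move the climb? Going from the gas phase to the SMD (solvation model based on density) continuum model of acetonitrile at B3LYP-D3(BJ)/def2-SVP, in electronic energy, moves the barrier, counted from the separated molecules, by 0.5 kcal/mol, which counts as about the same. Going from the gas phase to the SMD (solvation model based on density) continuum model of toluene at B3LYP-D3(BJ)/def2-SVP, in electronic energy, moves the barrier, counted from the separated molecules, by 0.5 kcal/mol, which counts as about the same. How high is the climb across the methods tried? Keeping the structures of the saddle point and of the minima on both sides as B3LYP-D3(BJ)/def2-SVP gave them, the barrier in electronic energy above the separated molecules in the gas phase is 7.8 kcal/mol at B3LYP-D3(BJ)/def2-SVP, 13.9 kcal/mol at M06-2X/6-311+G(d,p), 14.0 kcal/mol at ωB97X-D/6-311+G(d,p), 11.1 kcal/mol at ωB97X-D/def2-SVP and 15.2 kcal/mol at ωB97M-V/def2-TZVP. The blind forecast of 21.0 kcal/mol for the barrier in electronic energy above the separated molecules at ωB97M-V/def2-TZVP//B3LYP-D3(BJ)/def2-SVP in the gas phase lies 5.8 kcal/mol over the calculated value.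

Last question: how far have the bonds come at the saddle point? By bond order is meant the Wiberg bond order in the IAO basis, by charge the IAO charge, at B3LYP-D3(BJ)/def2-SVP. Charge moves between the molecules: partner A has given up 0.08 e of charge at the transition state, and partner B has taken up 0.08 e of charge at the transition state. On the azide ends, the calculation puts a charge of -0.31 e on N5 at the reactant end of the path beside a charge of -0.19 e on N5 at the transition state. The open end carries a charge of -0.20 e on N6 at the reactant end of the path beside a charge of -0.13 e on N6 at the transition state. The bonds already present in the reactants stand at a bond order of 1.40 for N5-N4, a bond order of 1.43 for C7-C3 and a bond order of 2.17 for N4-N6. The forming bonds show a bond order of 0.43 for N5-C7 and a bond order of 0.25 for N6-C3. N5-C7 has made 44% of its change in bond order, and N6-C3 has made 26% of its change in bond order. On average the two forming bonds stand at 35% of their change in bond order. The blind forecast that the transition state would be central does not hold: the transition state is early.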